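`Cl[c:7]1o[cH:2][cH:3][cH:1]1.O=C/[CH:5]=[CH:4]/Cl`

Both members start from the same furan, `Cl[c:7]1[cH:1][cH:3][cH:2]o1`, whose carbon C7 bears a chlorine, with C2 as the other carbon next to the ring oxygen. The partner is an enal with the aldehyde on C5 and one group on C4: a chlorine in the chloro member, `O=C/[CH:5]=[CH:4]/Cl`, and a methoxy group in the methoxy member, `CO/[CH:4]=[CH:5]/C=O`. The new bonds are C7-C4 and C2-C5. The group that varies sits directly on C4, an atom that gains a bond.

What should this one change do? The forecaster pictured the furan as the electron-rich partner and the enal as the acceptor. It reasoned that the barrier would depend on how electrophilic C4 stayed. The forecaster thought that a chlorine on C4 would leave the enal about as electrophilic as the unsubstituted one. The forecaster argued that a methoxy group on C4 would push electron density through the double bond onto the aldehyde oxygen. The forecaster inferred that the accepting orbital would then sit higher and that the charge transfer from the furan would be weaker. The forecaster expected the chloro member to have the lower barrier, and it expected a definite gap from the deactivation by the methoxy group.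

The level is ωB97M-V/def2-TZVP//B3LYP-D3(BJ)/def2-SVP in the gas phase and the energies are given in electronic energy, unless something else is named; a barrier is counted from the separated molecules. On the ranking of the two members, the blind forecast that the chloro member would have the lower barrier holds: the barrier in electronic energy above the separated molecules at ωB97M-V/def2-TZVP//B3LYP-D3(BJ)/def2-SVP in the gas phase for the methoxy member, 27.0 kcal/mol, is higher than that for the chloro member, 20.8 kcal/mol. The blind forecast of 4.0 kcal/mol for the gap by which the chloro member would lie below the other, both barriers taken in electronic energy above the separated molecules at ωB97M-V/def2-TZVP//B3LYP-D3(BJ)/def2-SVP in the gas phase, came out 2.2 kcal/mol too small. From one member to the other, the barrier in electronic energy above the separated molecules at ωB97M-V/def2-TZVP//B3LYP-D3(BJ)/def2-SVP in the gas phase of the chloro member lies 6.2 kcal/mol below that of the methoxy member.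

What do the two transition states look like? Each has a ring of six reacting atoms and is endo, with the aldehyde's carbonyl group s-cis to the reacting double bond beside it, and the transition state is central in both members.

How far has the new bond at the changed carbon come? By bond order is meant the Wiberg bond order in the IAO basis, by charge the IAO charge, at B3LYP-D3(BJ)/def2-SVP. The two members are about the same in the share of its change in bond order that C7-C4 has made, the charge on C7 and the charge on C2, all at the transition state.

And the new bond at the neighbouring carbon? In the calculation, C2-C5 stands at 35% of its change in bond order at the transition state of the chloro member, and C2-C5 stands at 40% of its change in bond order at the transition state of the methoxy member.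

Which charges tell the members apart? At the carbon that carries the group, the charge on C4 at the transition state of the chloro member, -0.12 e, is more negative than that at the transition state of the methoxy member, 0.08 e. At the carbon that carries the aldehyde, the charge on C5 at the transition state of the chloro member, -0.23 e, is more positive than that at the transition state of the methoxy member, -0.27 e.

Where does the step end? The reaction energy in electronic energy between the separate, relaxed molecules of the two sides at ωB97M-V/def2-TZVP//B3LYP-D3(BJ)/def2-SVP in the gas phase for the chloro member, -13.1 kcal/mol, is lower than that for the methoxy member, -6.2 kcal/mol.

And what do the barriers look like with the method that produced the geometries? The barrier in electronic energy above the separated molecules at B3LYP-D3(BJ)/def2-SVP in the gas phase for the chloro member, 16.9 kcal/mol, is lower than that for the methoxy member, 22.9 kcal/mol.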